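`c1ccc(CC[S@H+:1][SiH2-:7])cc1`

S1 carries three things as drawn: a two-carbon chain ending in a phenyl ring, the hydrogen H1 and the silicon Si7. Si7 holds two hydrogens of its own. S1 bears the formal positive charge and Si7 the formal negative one. The whole step: `c1ccc(CC[S@H+:1][SiH2-:7])cc1>>c1ccc(CC[S:1][SiH3:7])cc1`. As drawn, from left to right, this step is a shift of a hydrogen from sulfur to silicon in the Lewis adduct of a silylene with a single thiol molecule, the second half of the insertion into the S-H bond, computed in the gas phase.

So the drawing asks for two changes: Si7-H1 forms and S1-H1 breaks, in the same step. The phenyl ring and the chain stay as they are, and both formal charges are gone in the product. Open questions for later me: how stretched are the two bonds to H1 at the saddle point, where does that point lie between the two ends, which atom gives up electrons, and how high is the climb?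

Lengths next. The calculation has an S1-H1 distance of 1.35 Å at the reactant end of the path. The saddle point has 1.64 Å for Si7-H1 and 1.66 Å for S1-H1 at the transition state. The optimised product has an Si7-H1 distance of 1.49 Å at the product end of the path.

Lengths alone leave the progress of each bond open, so I need bond orders, and here the charges are IAO charges and the bond orders are of Wiberg's kind, in the IAO basis, at B3LYP-D3(BJ)/def2-SVP. The saddle point carries Si7-H1 with a bond order of 0.56 at the transition state and S1-H1 with a bond order of 0.41. Which of the two has come further? S1-H1 and Si7-H1 are about equally far along at the transition state. The two forming and breaking bonds have made 60% of their change in bond order on average at the transition state, and this is a late transition state. The bond joining the two heavy atoms is drawn single on both sides, and the saddle point has Si7-S1 with a bond order of 0.77 at the transition state. The path runs in one stage.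

Now the electrons: which atom gives them up? Si7 starts with a charge of -0.06 e on Si7 at the reactant end of the path, set against a charge of 0.19 e on Si7 at the transition state. S1 starts with a charge of 0.21 e on S1 at the reactant end of the path, set against a charge of -0.05 e on S1 at the transition state.

Then the energies. The level is ωB97M-V/def2-TZVP//B3LYP-D3(BJ)/def2-SVP in the gas phase, the energies are given in enthalpy and a barrier is counted from the minimum at the reactant end of the path, unless something else is named. The climb comes out as a 15.5 kcal/mol barrier at ωB97M-V/def2-TZVP//B3LYP-D3(BJ)/def2-SVP in the gas phase, in enthalpy, above the minimum at the reactant end of the path. The step ends with a -46.9 kcal/mol reaction energy at ωB97M-V/def2-TZVP//B3LYP-D3(BJ)/def2-SVP in the gas phase, in enthalpy, between the minima at the two ends of the path.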